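Groups on the reacting atoms come first. On the left stand `C[C:2](C)=[C:5]=O`, with two methyl groups on C2 and the oxygen on its neighbour C5, and `C[C:1]#[C:9]c1ccoc1`, whose triple bond has a methyl group on C1 at one end and a furan ring on C9 at the other. On the right stands one molecule, `C[C:2]1(C)[C:5](=O)[C:9](c2ccoc2)=[C:1]1C`. As drawn, from left to right, this step is a [2+2] cycloaddition of a ketene with an alkyne to a cyclobutenone. Two bonds are new on the product side, each between one carbon of the ketene and one of the alkyne. C2-C1 forms: the carbon with the two methyl groups meets the alkyne end with the one methyl group. C5-C9 forms: the carbonyl carbon of the ketene meets the alkyne end with the furan ring. Nothing is lost outright; what goes is bond multiplicity in the two reacting units. C2-C5, a double bond in the ketene, drops to a single bond. C9-C1, a triple bond in the alkyne, is drawn as a double bond in the product. The new ring has four members, all of them carbon. C2 now has four carbon neighbours, with C1 as the new one, and carries no multiple bond. The furan ring stands on C9, an alkene carbon bonded directly to the ketone carbon C5. Both reaction energies are differences between the separate, relaxed molecules of the two sides, product side less reactant side; throughout this class two molecules become one; a single level serves throughout, B3LYP-D3(BJ)/def2-SVP in the gas phase, for geometries and harmonic frequencies too; free energies are for ideal gases at 298.15 K, each species at 1 atm. A correction of +17.9 kcal/mol leads from this step's reaction energy of -47.8 kcal/mol in electronic energy to -29.9 kcal/mol in free energy. Two molecules end as one, so free motion has turned into vibration: the entropy term alone comes to +15.4 kcal/mol; zero-point energy and thermal enthalpy make up the other +2.5 kcal/mol of the correction. Over 22,021 computed steps of every class in which two molecules become one (up to 28 non-hydrogen atoms), the corrections have their median at +18.1 kcal/mol; +16.1 kcal/mol to +19.7 kcal/mol holds four in five; so a step of no known class is estimated by its electronic reaction energy plus 18.1 kcal/mol, with 2.0 kcal/mol as the margin. That margin comes from the classes counted, most of them cycloadditions, and does not hold for every class: many steps that join two molecules add only about 15 kcal/mol. Among 76 counted steps of this class the median correction is +15.9 kcal/mol; +15.0 kcal/mol to +17.3 kcal/mol holds four in five; this step lies over that range. The class's rule gives a further step's reaction energy in free energy as its electronic reaction energy plus 15.9 kcal/mol, give or take 1.4 kcal/mol, that range's farthest reach from its median; neither margin says how accurate a reaction energy is at this level: each measures the spread of the correction. This step by the coarser rule: -29.7 kcal/mol, against -29.9 kcal/mol from the calculation, a gap of 0.2 kcal/mol, inside that rule's margin of 2.0 kcal/mol. Worked with the class's median, -47.8 kcal/mol plus 15.9 kcal/mol comes to -31.9 kcal/mol, 2.0 kcal/mol from the computed -29.9 kcal/mol, outside the class's margin of 1.4 kcal/mol; the nearer estimate is the coarser one.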